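`CS[C@H]1C[C@@H:6]2[N:8]=[N:5][C@H:1]1[CH:9]=[N:3]2>>CS[C@H]1C[CH:6]=[N:3][CH:9]=[CH:1]1.[N:5]#[N:8]`

`C1C[C@H:6]2[N:8]=[N:5][C@@H:1]1[CH:9]=[N:3]2>>C1C[CH:6]=[N:3][CH:9]=[CH:1]1.[N:5]#[N:8]`

Each of the two reactions drawn here, read from left to right, is a retro-Diels-Alder loss of dinitrogen from the bridged adduct of an azine and an alkene or allene.

One swap separates the two drawings: the methylthio member has a methylthio group on a saturated ring carbon, and the hydrogen member has a plain hydrogen at that same carbon. That carbon is bonded to C1, an atom that loses a bond; the group stands next to it, attached through sulfur. Each reactant is a bridged bicycle with C1 and C6 as bridgeheads. Three two-atom bridges join them: N5-N8, drawn as a double bond; N3-C9, also drawn double; and a saturated two-carbon bridge, which is the group's carbon plus a methylene in the methylthio member and two methylenes in the hydrogen member. The bond changes are the same in both members. C1-N5 breaks and N8-C6 breaks; no atoms that were apart become bonded. C1-C9 rises to a double bond, C6-N3 rises to a double bond, and N3-C9 drops to a single bond. N5-N8 leaves as the triple bond of dinitrogen. The products are dinitrogen and a six-membered ring holding one nitrogen and two double bonds. The saturated bridge stays in that ring, and the methylthio group stays on its carbon.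

The barriers are given at B3LYP-D3(BJ)/def2-SVP, in the gas phase, all of them; each structure is optimised at B3LYP-D3(BJ)/def2-SVP, and the harmonic frequencies are computed on it at the same level; the two barriers have the same kind of zero: the reactant at its lowest located minimum; two barriers that lie 1.0 kcal/mol or less apart count as too close to call; 298.15 K and 1 atm, ideal gas, are the conditions of the free energies.

The methylthio member's barrier stands at 6.5 kcal/mol and the hydrogen member's at 7.7 kcal/mol in electronic energy; the gap is 1.2 kcal/mol, and the lower barrier is the methylthio member's.

In free energy, the methylthio member has a barrier of 4.3 kcal/mol and the hydrogen member one of 5.5 kcal/mol; between the two lies a gap of 1.2 kcal/mol, the methylthio member being the lower.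

From electronic energy to free energy the methylthio member's barrier moves by -2.2 kcal/mol and the hydrogen member's by -2.2 kcal/mol: taken as the hydrogen member's barrier less the methylthio member's, the gap is +1.2 kcal/mol before the change and after, the same to the tenth.

Across 416 counted pairs of 385 reactions in this class, 2.2 kcal/mol is the median size of a barrier's move and 0.1 kcal/mol that of a gap's; eight of ten gaps move by 0.3 kcal/mol or less; of the 71 pairs with a called gap in electronic energy the order is the same in free energy for 44, the other way round for none and too close to call for 27; this pair is one of those counted.

As for a further pair of this class, carry the gap over from electronic energy to free energy unchanged and allow 0.3 kcal/mol, which covers eight cases of ten; a barrier by itself moves by 2.2 kcal/mol in the median, at least twice as far as a gap (0.1 kcal/mol); the 0.3 kcal/mol comes from the spread of the gaps' moves and says nothing of the error of the harmonic treatment.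

Worked on this pair: a move of 0.0 kcal/mol, within the allowance of 0.3 kcal/mol; the methylthio member has the lower barrier in electronic energy and in free energy alike: the order holds.

How often such an estimate holds was counted on some computed cases of the class; for further cases it may hold less often.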